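Start at the reactant end of the path and trust only what the drawing shows. The step as drawn is `C[C:7](=[CH2:9])[C:6](c1cccc(C#N)c1)=[N+:5]=[N-:4]>>C[C:7]1=[C:6](c2cccc(C#N)c2)[N:5]=[N:4][CH2:9]1`. As drawn, from left to right, this step is a 1,5-electrocyclisation of a vinyldiazo compound to a 3H-pyrazole.

Read the left side atom by atom. C6 carries the benzene ring with its cyano group in the meta position, and it is bonded to C7 and to N5. C7 carries a methyl group and is double-bonded to C9, a methylene end. N5 bears a formal positive charge and N4, at the tip of the chain, a formal negative charge. Now the right side. The two charges are gone, and the ring drawn there has five members. Walk round that ring: C7, C6, N5, N4, C9, and back to C7. One new bond closes it: C9-N4 forms. C7-C6 rises to a double bond, and C9-C7 and C6-N5 each drop to a single bond. N5-N4 is drawn as a double bond on both sides of the arrow. The benzene ring stays on C6 on both sides, and the methyl group stays on C7. The cyano group takes part in no drawn change.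

The drawing stops there, and the rest has to come from the calculation. Bond orders are Wiberg bond orders in the IAO basis and charges are IAO charges. The setting, unless another is named: electronic energy, B3LYP-D3(BJ)/def2-SVP, the gas phase; a barrier is measured from the minimum at the reactant end of the path. Along the path the bonds change in one stage.

Where does the transition state lie? The transition state comes at 45% of the stretch of the path in which the bonds change. What do C9 and N4 show at that saddle point? 45% of the way along the stretch of the path in which the bonds change the electronic energy at B3LYP-D3(BJ)/def2-SVP in the gas phase lies 22.5 kcal/mol above the minimum at the reactant end of the path; C9-N4 measures 2.21 Å (bond order 0.42).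

A sceptic wants the barrier itself: how high is it? The calculation gives a 22.5 kcal/mol barrier above the minimum at the reactant end of the path, in electronic energy at B3LYP-D3(BJ)/def2-SVP in the gas phase. Beside it stands a 23.8 kcal/mol barrier above the minimum at the reactant end of the path, in electronic energy at ωB97M-V/def2-TZVP//B3LYP-D3(BJ)/def2-SVP in the gas phase.

How far has the bond change come at that transition state? Judged by how far the bond change has come at the transition state, 38% (under 40% early, over 60% late), the transition state is early; the per cent of the stretch says where it lies on the way, which is another measure. Where on the stretch does C9-N4 pass the midpoint of its change? C9-N4 has made half of its change by 52% of the stretch of the path in which the bonds change.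

What does C9-N4 measure at the close of the stretch? 100% of the way along the stretch of the path in which the bonds change the electronic energy at B3LYP-D3(BJ)/def2-SVP in the gas phase lies 7.3 kcal/mol below the minimum at the reactant end of the path; C9-N4 measures 1.57 Å (bond order 0.97). From the point at 100% of that stretch the energy has 4.9 kcal/mol yet to fall to the minimum at the product end of the path. The step comes out with a reaction energy of -12.2 kcal/mol between the minima at the two ends of the path, in electronic energy at B3LYP-D3(BJ)/def2-SVP in the gas phase.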